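Two bonds have to break in `C[Si](C)(C)C[C:2]1=[CH:8][C@:3]2(C)[N:1]=[N:7][C@H:5]1[N:6]=[N:10]2>>C[Si](C)(C)C[c:2]1[cH:5][n:7][n:1][c:3](C)[cH:8]1.[N:6]#[N:10]`: C3-N10 and N6-C5. As drawn, the step asks for no new bond between atoms that start apart. The step drawn here, read from left to right, is a retro-Diels-Alder loss of dinitrogen from the bicyclic adduct of an azine and an alkyne.

Let us read the left side slowly, one atom at a time. C3 and C5 are the two bridgeheads, and three bridges of two atoms each join them: C8 and C2, N1 and N7, N6 and N10. C3 carries the methyl group, C2 carries the trimethylsilylmethyl group, and C5 and C8 each carry a hydrogen. When we take N6 and N10 away as dinitrogen, the atoms C2, C5, N7, N1, C3 and C8 remain as a six-membered ring. N10-N6 is drawn double on the left and triple on the right. C8-C2 and N7-N1 are drawn double on the left, and on the right they are bonds of that six-membered ring, alongside C3-C8, C5-C2, C3-N1 and C5-N7.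

Before we follow the path, we fix our terms. The setting, unless another is named: electronic energy, B3LYP-D3(BJ)/def2-SVP, the gas phase, with a barrier measured from the minimum at the reactant end of the path. Throughout, charges are IAO charges and bond orders are Wiberg bond orders in the IAO basis.

Our eyes go to C3-N10 and N6-C5, the two bonds that have to break: 1% of the way along the stretch of the path in which the bonds change, the electronic energy at B3LYP-D3(BJ)/def2-SVP in the gas phase lies 0.3 kcal/mol above the minimum at the reactant end of the path; C3-N10 measures 1.57 Å (bond order 0.85), N6-C5 measures 1.55 Å (0.87).

Where does the transition state lie? The transition state is reached at 14% of the stretch of the path in which the bonds change. How high does the path go there? The calculation gives a 1.2 kcal/mol barrier in electronic energy above the minimum at the reactant end of the path at B3LYP-D3(BJ)/def2-SVP in the gas phase. Beside that stands a 2.2 kcal/mol barrier in electronic energy above the minimum at the reactant end of the path at ωB97M-V/def2-TZVP//B3LYP-D3(BJ)/def2-SVP in the gas phase.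

How far have the two breaking bonds come at that point? At the transition state the two breaking bonds stand, on average, at 23% of their change in bond order; under 40% counts as early and over 60% as late, so it is early; the per cent of the stretch measures something else, the place on the way.

Do C3-N10 and N6-C5 change together or one after the other? Along the path C3-N10 and N6-C5 change together.

We go back to C3-N10 and N6-C5 at a second point of the path: 76% of the way along the stretch of the path in which the bonds change, the electronic energy at B3LYP-D3(BJ)/def2-SVP in the gas phase lies 33.5 kcal/mol below the minimum at the reactant end of the path; C3-N10 measures 2.24 Å (bond order 0.10), N6-C5 measures 2.25 Å (0.11). At 76% of that stretch the path is not yet at its end: the energy there lies 29.5 kcal/mol above the minimum at the product end of the path. The step as drawn comes with a reaction energy of -63.0 kcal/mol in electronic energy between the minima at the two ends of the path at B3LYP-D3(BJ)/def2-SVP in the gas phase.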